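`C=[C:2](C)[C:1](C)(C[OH:9])[CH:6]=[O:5]`

Six atoms make up the ring in which everything happens here: C1, C2, C6, O5, H9 and O9. Going round it, C2 is the substituted carbon of the isopropenyl group and sits on the quaternary carbon C1. C1 also carries the aldehyde carbon C6, whose oxygen is O5, and a methylene arm that ends in the hydroxyl group O9-H9. The starting material is `C=C(C)C(C)(C=O)CO`, written with its labels as `C=[C:2](C)[C:1](C)(C[OH:9])[CH:6]=[O:5]`.

The product is `C=[C:2](C)[CH:6]([OH:5])[C:1]1(C)C[O:9]1`. Reading one drawing against the other gives the list of changes. C1-C2 breaks, and the isopropenyl group ends up on the former aldehyde carbon, where C6-C2 forms. H9 leaves its oxygen, so O9-H9 breaks and O5-H9 forms, which turns the aldehyde oxygen into an alcohol. C6-O5 drops to a single bond. Finally C1-O9 forms, and with the methylene carbon in between this gives a three-membered ring, an epoxide. In plain terms, a carbon group walks from C1 to its neighbour C6, a proton crosses from one oxygen to the other, and the oxygen it left closes onto the carbon that the migrating group vacated.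

That leaves the practical questions. Does the carbon shift go along with the proton transfer and the ring closure, or do these events come one after the other? Where on the path does the transition state lie? And how high is the climb?

Two conventions are needed for what comes next. For the energies, the level is B3LYP-D3(BJ)/def2-SVP in the gas phase and the energies are given in electronic energy, unless something else is named; a barrier is counted from the minimum at the reactant end of the path. For the bonds, the bond orders are of Wiberg's kind, in the IAO basis and the charges are IAO charges.

Look at the start of the bond-changing stretch, and in particular at how the isopropenyl carbon stands between its old partner C1 and its new partner C6, and at where H9 sits between the two oxygens: at 2% of the stretch of the path in which the bonds change the electronic energy at B3LYP-D3(BJ)/def2-SVP in the gas phase is 24.7 kcal/mol above the minimum at the reactant end of the path, with C6-C2 at 2.11 Å (bond order 0.11), C1-O9 at 2.45 Å (0.04), O5-H9 at 1.87 Å (0.06), C1-C2 at 1.69 Å (0.86), O9-H9 at 0.97 Å (0.80).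

The next thing to watch is the same pair of carbon-carbon distances, set against the two bonds to H9 and the distance from O9 to C1. In the middle of the stretch the calculation finds the following: at 50% of that stretch the energy is 63.2 kcal/mol, with C6-C2 at 1.67 Å (bond order 0.67), C1-O9 at 2.19 Å (0.14), O5-H9 at 1.60 Å (0.17), C1-C2 at 2.15 Å (0.30), O9-H9 at 1.01 Å (0.69).

As for the position of the saddle point, the transition state lies at 59% of the stretch of the path in which the bonds change. On the question of sequence, along the path C1-C2 changes before C1-O9. For the new carbon-carbon bond and the proton, along the path O5-H9 lags behind C6-C2. The two bonds to H9 can be asked about as a pair, and along the path O5-H9 and O9-H9 change together. Does the molecule pause anywhere between these events? According to the computed profile, the path runs in one stage.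

What remains is the height of the climb. The path tops out with a 64.2 kcal/mol barrier in electronic energy above the minimum at the reactant end of the path at B3LYP-D3(BJ)/def2-SVP in the gas phase. A single-point energy on the same geometries yields a 66.8 kcal/mol barrier in electronic energy above the minimum at the reactant end of the path at ωB97M-V/def2-TZVP//B3LYP-D3(BJ)/def2-SVP in the gas phase.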